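The reaction `FC(F)(F)c1cccc(-c2cc[n:6][c:8]([N:3]=[N+:5]=[N-:1])c2)c1>>FC(F)(F)c1cccc(-c2cc[n:6]3[n:1][n:5][n:3][c:8]3c2)c1` asks for one new bond, N6-N1, and for a change of order in two bonds that stay in place, C8-N3 and N5-N1. Nothing breaks as drawn. Reactant and product are isomers: every atom of `[N-]=[N+]=Nc1cc(-c2cccc(C(F)(F)F)c2)ccn1` is found again in `FC(F)(F)c1cccc(-c2ccn3nnnc3c2)c1`, and the step is a ring closure within one molecule.

The starting structure is built on a pyridine ring with N6 as its ring nitrogen. C8, a ring carbon next to N6, carries the azide group, attached through N3. The azide chain continues through the central N5 to the terminal N1. As drawn, N5 bears a formal positive charge and N1 a formal negative charge. The ring carbon opposite N6 bears a phenyl ring, and that phenyl ring carries a trifluoromethyl group at a meta position. None of these outer atoms is labelled, and none of their bonds is among those that change.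

Now trace the chain from one reacting end to the other: N6, C8, N3, N5, N1. Four bonds link the two ends, so a bond between them closes a ring. The drawn product holds a five-membered ring of four nitrogens and one carbon, fused to the six-membered ring through C8 and N6. N6 has two ring neighbours in the reactant and three in the product. N1, terminal in the reactant, has two neighbours in the product, N5 and N6. The formal charges of the azide group are gone from the product as drawn.

How high is the saddle point between these two structures? Energies are electronic, at B3LYP-D3(BJ)/def2-SVP; the barrier is counted from the minimum at the reactant end of the path; each number in a solvent rests on single points at the gas-phase geometries and is set against the gas phase; 0.5 kcal/mol or less counts as about the same. For this ring closure the calculation finds a barrier of 20.7 kcal/mol in the gas phase. In the conductor-like model acetonitrile lowers the barrier by 1.5 kcal/mol and toluene lowers it by 0.7 kcal/mol. In SMD acetonitrile lowers the barrier by 2.3 kcal/mol and toluene lowers it by 1.4 kcal/mol. Between the conductor-like model and SMD the barrier differs most for acetonitrile: by 0.8 kcal/mol, SMD's being the lower. By charge is meant the IAO charge. The labelled atoms are the ring nitrogen N6, the ring carbon C8 and the azide nitrogens N3, N5 and N1, and at them N6-N1 forms and C8-N3 and N5-N1 change their order. The labelled atoms bear 0.38 e less charge, whatever its sign, at the transition state than at the reactant end of the path. In every 100 steps computed alike whose labelled atoms bear over 0.10 e less charge, signs aside, at the transition state, acetonitrile in the conductor-like model lowers the barrier in 31, raises it in 33 and leaves it about the same in 36: this step belongs to the 31 with the lower barrier; in SMD acetonitrile lowers this step's barrier.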